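`O=[c:9]1[o:6][n:5][c:7](-[c:2]2ccccc2Cl)[o:4]1`

What does the group on C7 do to the barrier and the transition state of `O=[c:9]1[o:6][n:5][c:7](-[c:2]2ccccc2Cl)[o:4]1>>O=[C:9]=[O:6].Clc1cccc[c:2]1[N:5]=[C:7]=[O:4]` when 2-chlorophenyl is exchanged for 2-pyridyl?

The reactant `O=[c:9]1[o:6][n:5][c:7](-[c:2]2ccccc2Cl)[o:4]1` has a five-membered ring of C7, O4, C9, O6 and N5, with a carbonyl oxygen on C9 and the aryl group bound to C7 through C2. The other member starts from `O=[c:9]1[o:6][n:5][c:7](-[c:2]2ccccn2)[o:4]1`. In the 2-chlorophenyl member a chlorine stands on the ring carbon next to C2; in the 2-pyridyl member a ring nitrogen stands next to C2. One bond forms, C2-N5, and three break: C2-C7, N5-O6 and C9-O4. The products show where each atom goes: C9 leaves with O6 as carbon dioxide, while C7 keeps O4 and N5, and N5 takes up C2. C2 gains one bond and loses another, and the difference between the members stands right next to it.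

The forecaster reasoned that N5 would turn electron-poor as it lost O6 and that C2 would supply electron density to it. It reasoned that a ring rich in pi density at C2 would migrate more easily. The forecaster judged that the pyridine ring would hold little pi density at the carbon next to its ring nitrogen, and that the benzene ring would keep more. The lone pair of the ring nitrogen was also expected to repel N5 during the migration. It concluded that the 2-chlorophenyl member should have the lower barrier and named a size for the gap.

Unless something else is named, an energy here is an electronic energy at ωB97M-V/def2-TZVP on geometries from B3LYP-D3(BJ)/def2-SVP in the gas phase, and a barrier is counted from the reactant at its lowest located minimum. The blind forecast that the 2-chlorophenyl member would have the lower barrier holds: the barrier in electronic energy above the reactant at its lowest located minimum at ωB97M-V/def2-TZVP//B3LYP-D3(BJ)/def2-SVP in the gas phase for the 2-pyridyl member, 44.8 kcal/mol, is higher than that for the 2-chlorophenyl member, 41.7 kcal/mol. For the size of the gap, the blind forecast of 2.0 kcal/mol for the gap by which the 2-chlorophenyl member would lie below the other, both barriers taken in electronic energy above the reactant at its lowest located minimum at ωB97M-V/def2-TZVP//B3LYP-D3(BJ)/def2-SVP in the gas phase, came out 1.1 kcal/mol too small, which counts as a hit. Read from one member to the other, the barrier in electronic energy above the reactant at its lowest located minimum at ωB97M-V/def2-TZVP//B3LYP-D3(BJ)/def2-SVP in the gas phase of the 2-chlorophenyl member lies 3.1 kcal/mol below that of the 2-pyridyl member. A second pair of barriers stands beside these: the barrier in electronic energy above the reactant at its lowest located minimum at B3LYP-D3(BJ)/def2-SVP in the gas phase for the 2-chlorophenyl member, 39.2 kcal/mol, is lower than that for the 2-pyridyl member, 41.5 kcal/mol.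

Now the transition states, one member beside the other. By bond order is meant the Wiberg bond order in the IAO basis, by charge the IAO charge, at B3LYP-D3(BJ)/def2-SVP. The transition state is central in both members. The difference stands next to C2, and the bonds of C2 come up for inspection. At the transition state of the 2-chlorophenyl member, C2-C7 and C2-N5 are about equally far along.

Next comes N5-O6, the bond to the ring oxygen, set against the two bonds of C2. At the transition state of the 2-chlorophenyl member, N5-O6 is further along than C2-N5, and N5-O6 is further along than C2-C7 at the transition state of the 2-chlorophenyl member. At the transition state of the 2-pyridyl member, N5-O6 is further along than C2-N5, and at the transition state of the 2-pyridyl member, C2-C7 is less advanced than N5-O6.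

C9-O4 is the remaining bond, set against the same pair. At the transition state of the 2-chlorophenyl member, C2-N5 is less advanced than C9-O4, and C9-O4 is further along than C2-C7 at the transition state of the 2-chlorophenyl member. C9-O4 is further along than C2-N5 at the transition state of the 2-pyridyl member, and at the transition state of the 2-pyridyl member, C2-C7 is less advanced than C9-O4.

The bonds and the atoms of the five-membered ring can now be compared across the pair. The two members are about the same in the share of its change in bond order that C2-N5 has made, the share of its change in bond order that C2-C7 has made, the share of its change in bond order that N5-O6 has made, the share of its change in bond order that C9-O4 has made, the charge on C7, the charge on N5, the charge on O6, the charge on C9 and the charge on O4, all at the transition state.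

The step ends in carbon dioxide and the aryl partner, `O=C=Nc1ccccc1Cl` in one member and `O=C=Nc1ccccn1` in the other. Set side by side, the reaction energy in electronic energy between the separate, relaxed molecules of the two sides at ωB97M-V/def2-TZVP//B3LYP-D3(BJ)/def2-SVP in the gas phase for the 2-pyridyl member, -44.5 kcal/mol, is lower than that for the 2-chlorophenyl member, -43.0 kcal/mol.

Turning to C2 itself, the charge on C2 at the transition state of the 2-pyridyl member, 0.13 e, is more positive than that at the transition state of the 2-chlorophenyl member, -0.01 e.

Does the charge on C2 at the transition state go along with the barrier in this pair?

In this pair the lower barrier in electronic energy above the reactant at its lowest located minimum at ωB97M-V/def2-TZVP//B3LYP-D3(BJ)/def2-SVP in the gas phase goes with the more negative charge on C2 at the transition state.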